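`CC[N+:8](=[CH2:5])[O-:9].c1coc(C[C:6]#[CH:3])n1`

Question: how high is the barrier of the step below, and what does the number depend on?

The ring in which the bonds change holds five atoms, C5, N8, O9, C6 and C3, and it stands in the reaction `CC[N+:8](=[CH2:5])[O-:9].c1coc(C[C:6]#[CH:3])n1>>CC[N:8]1[CH2:5][CH:3]=[C:6](Cc2ncco2)[O:9]1`. As drawn, from left to right, this step is a 1,3-dipolar cycloaddition of a nitrone to an alkyne. On the left, C5 is the methylene end of the nitrone, doubly bonded to N8, which carries the ethyl group and O9; N8 bears the positive formal charge and O9 the negative one. In the other partner, C3 is the terminal alkyne carbon and C6 the inner one, which carries the methylene link to the oxazole ring. Two bonds form, C5-C3 and O9-C6, and they close the ring of the product. C5-N8 drops to a single bond. C3-C6, drawn triple on the left, is drawn double on the right.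

What is open is the height of the saddle point between these two ends. Which kind of energy is quoted? From which zero is it counted?

Barriers are counted from the separated molecules; unless something else is named they are given in electronic energy, in the gas phase, at ωB97M-V/def2-TZVP//B3LYP-D3(BJ)/def2-SVP. On that footing the calculation finds an 11.5 kcal/mol barrier in electronic energy above the separated molecules at ωB97M-V/def2-TZVP//B3LYP-D3(BJ)/def2-SVP in the gas phase.

What happens to this number as the kind of energy changes? Zero-point energy comes first, and the step then has a 12.9 kcal/mol barrier in electronic energy with zero-point energy above the separated molecules at ωB97M-V/def2-TZVP//B3LYP-D3(BJ)/def2-SVP in the gas phase. Enthalpy comes next, with a 12.3 kcal/mol barrier in enthalpy above the separated molecules at ωB97M-V/def2-TZVP//B3LYP-D3(BJ)/def2-SVP in the gas phase. Free energy is the next kind, with a 25.8 kcal/mol barrier in free energy (harmonic, 1 atm) above the separated molecules at ωB97M-V/def2-TZVP//B3LYP-D3(BJ)/def2-SVP in the gas phase. At B3LYP-D3(BJ)/def2-SVP in the gas phase, free energy (harmonic, 1 atm) in place of electronic energy raises the barrier, counted from the separated molecules, by 14.3 kcal/mol. How do the low modes enter? Their treatment leads to a 26.5 kcal/mol barrier in free energy (low modes after Grimme, 1 atm) above the separated molecules at ωB97M-V/def2-TZVP//B3LYP-D3(BJ)/def2-SVP in the gas phase.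

The standard state of a free energy names the reference at which each species is counted: for a dissolved species that is a fixed concentration, and for a gas a fixed pressure. With the concentration as reference the step has a 24.6 kcal/mol barrier in free energy (low modes after Grimme, 1 M) above the separated molecules at ωB97M-V/def2-TZVP//B3LYP-D3(BJ)/def2-SVP in the gas phase. The harmonic treatment on the same reference comes to a 23.9 kcal/mol barrier in free energy (harmonic, 1 M) above the separated molecules at ωB97M-V/def2-TZVP//B3LYP-D3(BJ)/def2-SVP in the gas phase.

The last question is the zero. The calculation also gives a 16.8 kcal/mol barrier in electronic energy above the complex of the two partners at ωB97M-V/def2-TZVP//B3LYP-D3(BJ)/def2-SVP in the gas phase. The same zero in free energy brings a 19.3 kcal/mol barrier in free energy (low modes after Grimme, 1 M) above the complex of the two partners at ωB97M-V/def2-TZVP//B3LYP-D3(BJ)/def2-SVP in the gas phase. How far apart do the two zeros lie? Counted from the complex of the two partners the barrier in electronic energy at B3LYP-D3(BJ)/def2-SVP in the gas phase is 8.5 kcal/mol higher than counted from the separated molecules. One caution: in a basis of this size each partner borrows the other's basis functions once the two are close, which lowers the complex and the transition state by a few kcal/mol against the separated molecules (basis-set superposition).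

Where does the step lead? The path ends at the product `CC[N:8]1[CH2:5][CH:3]=[C:6](Cc2ncco2)[O:9]1`, with the ring of C5, N8, O9, C6 and C3 closed. The step has a reaction energy in electronic energy between the minima at the two ends of the path at ωB97M-V/def2-TZVP//B3LYP-D3(BJ)/def2-SVP in the gas phase that comes to -46.9 kcal/mol. The path shows a reaction energy in electronic energy between the minima at the two ends of the path at B3LYP-D3(BJ)/def2-SVP in the gas phase that comes to -44.5 kcal/mol.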